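What could the forecaster see? It could see the drawn step, the bonds marked as changing, the level and the medium, and it could see no number from the calculation. The step as drawn is `O=[c:8]1[o:5][n:4][c:9](-[c:6]2cccc(-c3ccco3)c2)[o:2]1>>O=[C:8]=[O:5].c1coc(-c2ccc[c:6]([N:4]=[C:9]=[O:2])c2)c1`. The step drawn here, read from left to right, is a loss of carbon dioxide from a dioxazolone to an isocyanate (the Lossen type).

The ring of `O=[c:8]1[o:5][n:4][c:9](-[c:6]2cccc(-c3ccco3)c2)[o:2]1` has five atoms: C8, O5, N4, C9 and O2. C8 bears the exocyclic oxygen, and C9 bears the aryl carbon C6. Three bonds break in the drawing, N4-O5, C8-O2 and C6-C9, and C6-N4 forms in the same step. C9-O2 rises to a double bond, and O5-C8 rises to a double bond. C8 leaves with O5 and its exocyclic oxygen as `O=C=O`. C9, N4 and O2 stay on the aryl ring as the isocyanate group of `O=C=Nc1cccc(-c2ccco2)c1`.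

What has to be known about such a step? Three things: how long the changing bonds are at the saddle point, how high that point stands, and how evenly the bonds have moved there. The forecaster thought that N4-O5 would act as the leaving-group linkage. It reasoned that the aryl group should move with its bonding pair onto N4 as that bond departs. The forecaster expected N4-O5 to lengthen considerably before C6 could begin to bond to N4. The forecaster pictured C6-N4 and N4-O5 as stretched contacts at the saddle point. The forecaster thought that the barrier should be one that moderate heating could pass. The forecaster judged that bond breaking and bond making should be about equally advanced at that point, and that the transition state should be central.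

Now the nitrogen-oxygen bond. How long is it in the ring, and how long at the saddle point? The calculation has N4-O5 at 1.41 Å at the reactant end of the path and N4-O5 at 1.94 Å at the transition state. The forecast of 1.95 Å for N4-O5 was 0.01 Å too long, which counts as a hit.

The new bond needs the same test, and the product supplies its yardstick. The computed path has C6-N4 at 1.39 Å at the product end of the path and C6-N4 at 2.14 Å at the transition state. The forecast of 2.05 Å for C6-N4 was 0.09 Å too short, which counts as a hit.

What about the remaining ring bond and the bond that ties the aryl group to the ring? For the ring bond to O2, the optimised structures show C8-O2 at 1.38 Å at the reactant end of the path and C8-O2 at 2.08 Å at the transition state. For the bond from C9 to the aryl carbon, they show C6-C9 at 1.46 Å at the reactant end of the path and C6-C9 at 1.53 Å at the transition state.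

What does the passage over that point cost? Barriers are counted from the minimum at the reactant end of the path; unless something else is named they are given in free energy (harmonic, 1 atm), in the gas phase, at ωB97M-V/def2-TZVP//B3LYP-D3(BJ)/def2-SVP. The step as a whole carries a reaction energy of -47.4 kcal/mol in free energy (harmonic, 1 atm) between the minima at the two ends of the path at ωB97M-V/def2-TZVP//B3LYP-D3(BJ)/def2-SVP in the gas phase. Against that stands the climb itself, a 40.0 kcal/mol barrier in free energy (harmonic, 1 atm) above the minimum at the reactant end of the path at ωB97M-V/def2-TZVP//B3LYP-D3(BJ)/def2-SVP in the gas phase. The blind forecast of 32.0 kcal/mol for the barrier in free energy (harmonic, 1 atm) above the minimum at the reactant end of the path at ωB97M-V/def2-TZVP//B3LYP-D3(BJ)/def2-SVP in the gas phase was 8.0 kcal/mol too low.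

That leaves the look of the saddle point, and for that a scale of bond change is needed. The bond orders are of Wiberg's kind, in the IAO basis and the charges are IAO charges, at B3LYP-D3(BJ)/def2-SVP. Take the two ring bonds that open: the calculation shows an N4-O5 bond order of 0.34 at the transition state and a C8-O2 bond order of 0.22. The remaining pair on the aryl carbon shows a C6-C9 bond order of 0.84 and a C6-N4 bond order of 0.18. The two carbon-oxygen bonds that gain order stand with a C9-O2 bond order of 1.49 and an O5-C8 bond order of 1.66.

Where does charge collect on the way? The ring oxygen on C9 appears as O2 with a charge of -0.30 e at the reactant end of the path and O2 with a charge of -0.46 e at the transition state. The ring oxygen on N4 appears as O5 with a charge of -0.21 e at the reactant end of the path and O5 with a charge of -0.31 e at the transition state.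

A bond order at one point needs both ends of the path to become a measure of progress, so how far has each bond come? N4-O5 stands at 66% of its change in bond order, and C8-O2 stands at 77% of its change in bond order. On the side of the aryl carbon, C6-C9 stands at 21% of its change in bond order, and C6-N4 stands at 16% of its change in bond order. On average, then, bond breaking runs ahead of bond making, whereas the forecaster had expected the two to be about equally advanced. As for the course of the path, along the path the bonds change in one stage. The four forming and breaking bonds have made 45% of their change in bond order on average at the transition state. The blind forecast that the transition state would be central holds: the saddle point is central.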